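On seeing the two structures, the forecaster thought that the lactone made the ring electron-poor and that the amide did the same to the alkyne. The reaction as drawn is `C[c:5]1[cH:3][cH:4]c(=O)o[cH:1]1.CN(C)C(=O)[C:7]#[CH:2]>>CN(C)C(=O)[C:7]1=[CH:2][C@@H:4]2C(=O)O[C@H:1]1[C:5](C)=[CH:3]2`. As drawn, from left to right, this step is a Diels-Alder reaction of a 2-pyrone with an alkyne. Partner A is `C[c:5]1[cH:3][cH:4]c(=O)o[cH:1]1`, which bears C1, C3, C4 and C5, and partner B is `[CH:2]#[C:7]C(=O)N(C)C`, which bears C2 and C7.

Partner A is a six-membered ring that holds one oxygen atom. C1 stands next to the ring oxygen and bears a hydrogen, C5 bears the methyl group, and C4 stands next to the carbonyl carbon of the lactone. In partner B, C7 carries the dimethylamide group and C2 is the terminal carbon with its hydrogen. On the product side C4-C2 and C1-C7 are new bonds, so C1 and C4 are the two ends of the diene C1, C5, C3 and C4. C3-C5 rises to a double bond, C4-C3 and C5-C1 drop to single bonds, and C2-C7 stands in the product as a double bond. The lactone unit now bridges C1 and C4.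

The forecaster reasoned that this pairing would be only weakly polarised. It reasoned that the ring would lose a stabilisation of its own on reacting. The forecaster thought that alkynes would react more sluggishly than comparable alkenes. The forecaster concluded that the barrier would stand above those of ordinary pairs of a diene and an alkene. For the two new bonds, the forecaster mistook C1 for the more nucleophilic end of the diene because of the neighbouring ring oxygen, which in fact makes the far end, C4, the more nucleophilic. The forecaster also mistook C7 for the more electrophilic end of the alkyne because of its amide, which in fact makes the terminal carbon, C2, the more electrophilic. The forecaster inferred that C1-C7 would form ahead of C4-C2. On the same mistaken view of the diene, C4 beside the lactone carbonyl was thought to be less nucleophilic, so C4-C2 should lag and stay the longer of the two. The forecaster judged that the transition state would be central.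

The search for the saddle point ends at a structure with a single imaginary frequency of 481i cm-1. The optimised geometry has a C4-C2 distance of 2.19 Å at the transition state; the forecast of 2.45 Å for C4-C2 was 0.26 Å too long. The other new bond appears as a C1-C7 distance of 2.23 Å; the forecast of 2.15 Å for C1-C7 was 0.08 Å too short, which counts as a hit. Set side by side, C1-C7 at the transition state, 2.23 Å, is longer than C4-C2, 2.19 Å. The same two bonds reach their final form in the adduct, with a C4-C2 distance of 1.52 Å at the product end of the path and a C1-C7 distance of 1.52 Å.

Energy is the next question. Barriers are counted from the separated molecules; unless something else is named they are given in electronic energy, in the gas phase, at ωB97M-V/def2-TZVP//B3LYP-D3(BJ)/def2-SVP. Between the two ends of the step, the calculation has a -44.1 kcal/mol reaction energy in electronic energy between the separate, relaxed molecules of the two sides at ωB97M-V/def2-TZVP//B3LYP-D3(BJ)/def2-SVP in the gas phase. The cost of the saddle point can be split by partner, and the electronic distortion energy of partner A at B3LYP-D3(BJ)/def2-SVP in the gas phase, 20.0 kcal/mol, is larger than that of partner B, 11.7 kcal/mol. Against these two costs stands an electronic interaction energy of -19.1 kcal/mol between the two distorted partners at the transition state at B3LYP-D3(BJ)/def2-SVP in the gas phase. In one balance, the 20.0 kcal/mol of electronic energy to distort partner A, the 11.7 kcal/mol of electronic energy to distort partner B and the electronic interaction energy of -19.1 kcal/mol between them add up to the barrier of 12.6 kcal/mol in electronic energy above the separated molecules at B3LYP-D3(BJ)/def2-SVP in the gas phase. The continuum models of the medium come next. Going from the gas phase to the SMD (solvation model based on density) continuum model of toluene at B3LYP-D3(BJ)/def2-SVP, in electronic energy, raises the barrier, counted from the separated molecules, by 1.5 kcal/mol. Going from the gas phase to the SMD (solvation model based on density) continuum model of acetonitrile at B3LYP-D3(BJ)/def2-SVP, in electronic energy, raises the barrier, counted from the separated molecules, by 2.4 kcal/mol. Returning to the gas phase and to other functionals and basis sets, keeping the structures of the saddle point and of the minima on both sides as B3LYP-D3(BJ)/def2-SVP gave them, the barrier in electronic energy above the separated molecules in the gas phase is 12.6 kcal/mol at B3LYP-D3(BJ)/def2-SVP, 15.9 kcal/mol at M06-2X/6-311+G(d,p), 14.8 kcal/mol at M06-2X/6-31G(d), 17.9 kcal/mol at M06-2X/def2-TZVP and 17.2 kcal/mol at ωB97M-V/def2-TZVP. On this height, the blind forecast of 26.0 kcal/mol for the barrier in electronic energy above the separated molecules at ωB97M-V/def2-TZVP//B3LYP-D3(BJ)/def2-SVP in the gas phase was 8.8 kcal/mol too high.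

The electronic structure of the partners is the next topic. Partner A has the HOMO of partner A at -6.5 eV at B3LYP-D3(BJ)/def2-SVP and the LUMO of partner A at -1.8 eV at B3LYP-D3(BJ)/def2-SVP. Partner B has the HOMO of partner B at -6.8 eV at B3LYP-D3(BJ)/def2-SVP and the LUMO of partner B at -0.9 eV at B3LYP-D3(BJ)/def2-SVP. Across the pair, the gap from the HOMO of partner B to the LUMO of partner A at B3LYP-D3(BJ)/def2-SVP, 5.0 eV, is smaller than the gap from the HOMO of partner A to the LUMO of partner B at B3LYP-D3(BJ)/def2-SVP, 5.6 eV. By bond order is meant the Wiberg bond order in the IAO basis, by charge the IAO charge, at B3LYP-D3(BJ)/def2-SVP. Partner A has given up 0.07 e of charge at the transition state, and partner B has taken up 0.07 e of charge at the transition state. At the atom level, the calculation has C4 with a charge of -0.23 e at the reactant end of the path, and the saddle point has C4 with a charge of -0.18 e at the transition state.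

What remains is the shape of the path and the position of the saddle point on it. The path runs in one stage, and along the path C4-C2 and C1-C7 change together. The saddle point has a synchronicity of 0.95 at the transition state. In the motion of the imaginary mode, C4-C2 makes up 48% of the stretching of the two forming bonds in the imaginary mode, and C1-C7 makes up 52% of the stretching of the two forming bonds in the imaginary mode. The new bonds carry a C4-C2 bond order of 0.35 at the transition state and a C1-C7 bond order of 0.31. Inside the ring the same structure has a C3-C5 bond order of 1.43, a C4-C3 bond order of 1.38 and a C5-C1 bond order of 1.35. The alkyne unit has a C2-C7 bond order of 2.41. C4-C2 has covered 36% of the way to its product bond order, and C1-C7 has covered 32% of the way to its product bond order. On average the two forming bonds stand at 34% of their change in bond order; the blind forecast that the transition state would be central does not hold: this is an early transition state.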